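Note to self, start with what sits at the reacting atoms in the drawing: `C[C:1](=O)[NH:4][CH2:7]C>>[H]/[N:4]=[CH:7]/C.C[CH:1]=O`. C1 is the carbonyl carbon of an acetyl group and bears a methyl group and a doubly bonded oxygen. N4 is the amide nitrogen bonded to it, with one hydrogen of its own. C7 is the methylene carbon of the ethyl group on N4, and it bears a methyl group, H7 and a second hydrogen. What changes in this step is this: a carbon-hydrogen bond forms, a carbon-hydrogen bond breaks, a carbon-nitrogen bond breaks and a carbon-nitrogen single bond becomes a double bond; the class of this step holds steps that start from one molecule, taken from two public data sets and computed anew, that share one pattern of such changes with it. The class takes in which changing bonds share an atom and leaves out all else in a structure; in size the members go up to 10 non-hydrogen atoms. So the one reactant, an amide with an ethyl group on nitrogen, gives two products, an imine and acetaldehyde. N4 stands between C1 and C7, and both of its bonds to carbon are on the list of changes. N4-C1 breaks, and this is the amide link, the only bond joining the acetyl part to the nitrogen. C7-H7 breaks and C1-H7 forms, in the same step. C7-N4 rises to a double bond. At the saddle point the reacting atoms C1, N4, C7 and H7 form a ring of four atoms. New in the products are C1-H7, which makes C1 an aldehyde carbon, and the double bond C7-N4, with one hydrogen left on each of these two atoms. B3LYP-D3(BJ)/def2-SVP for energies, geometries and harmonic frequencies alike, an ideal gas at 298.15 K and 1 atm; in this class one molecule passes through the saddle point, and barriers count from the minimum at the reactant end of the path. A free energy of activation holds more than the electronic barrier: the changes in zero-point energy and thermal enthalpy, and the entropy change times minus the temperature. This step's barrier is 87.7 kcal/mol in electronic energy and 86.4 kcal/mol in free energy: a correction of -1.3 kcal/mol. Over 83 counted steps of the class: a median correction of -3.5 kcal/mol, -5.1 kcal/mol to -2.4 kcal/mol for four in five; this step's correction lies over that range. With only the electronic barrier of a further step in hand: take off 3.5 kcal/mol, keep 1.6 kcal/mol as margin; at least four of five counted steps lay inside. Applied here the rule yields 84.2 kcal/mol, the calculation 86.4 kcal/mol; that leaves 2.2 kcal/mol, which is outside the margin.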